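Two ends of one chain deserve a close look in `O=[C:2]=[CH:3]/[CH:8]=[CH:1]\[CH:4]=[CH:6]\c1ccccn1>>O=[C:2]1[CH:3]=[CH:8][CH:1]=[CH:4][C@@H:6]1c1ccccn1`. At one end, C2 is the central carbon of a ketene: it carries the oxygen through a double bond and is doubly bonded to C3 as well. At the other end, C6 carries one hydrogen and a pyridine ring, attached through the carbon next to the ring nitrogen. Between these two atoms lie C3, C8, C1 and C4, each bearing one hydrogen, with double bonds at C8-C1 and C4-C6. The product as drawn has a six-membered carbon ring with a ketone oxygen. Reading the two sides against each other, C2-C6 forms. C3-C8 rises to a double bond, and so does C1-C4. C2-C3, C8-C1 and C4-C6 each drop to a single bond.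

The step drawn here, read from left to right, is a six-electron ring closure of a dienylketene to a cyclohexa-2,4-dienone.

How high is the saddle point between these two structures? Before that can be answered, a sceptic has to ask what is being counted, and from where. Barriers are counted from the reactant at its lowest located minimum; unless something else is named they are given in electronic energy, in the gas phase, at ωB97M-V/def2-TZVP//B3LYP-D3(BJ)/def2-SVP. On that footing, the step faces a barrier in electronic energy above the reactant at its lowest located minimum at ωB97M-V/def2-TZVP//B3LYP-D3(BJ)/def2-SVP in the gas phase that comes to 13.2 kcal/mol.

Is that the only number that can honestly be called the barrier? Each kind of energy has to be checked in turn. What happens once zero-point energy enters? The step shows a barrier in electronic energy with zero-point energy above the reactant at its lowest located minimum at ωB97M-V/def2-TZVP//B3LYP-D3(BJ)/def2-SVP in the gas phase that comes to 13.0 kcal/mol. Going from electronic energy to electronic energy with zero-point energy at B3LYP-D3(BJ)/def2-SVP in the gas phase moves the barrier, counted from the reactant at its lowest located minimum, by 0.2 kcal/mol, which counts as about the same. What about enthalpy? Here the step has a barrier in enthalpy above the reactant at its lowest located minimum at ωB97M-V/def2-TZVP//B3LYP-D3(BJ)/def2-SVP in the gas phase that comes to 12.2 kcal/mol.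

The free energy of activation is what separates the saddle point from the reactant once enthalpy and entropy at a given temperature are both counted. The calculation places the step at a barrier in free energy (harmonic, 1 atm) above the reactant at its lowest located minimum at ωB97M-V/def2-TZVP//B3LYP-D3(BJ)/def2-SVP in the gas phase that comes to 14.6 kcal/mol. Going from electronic energy to free energy (harmonic, 1 atm) at B3LYP-D3(BJ)/def2-SVP in the gas phase raises the barrier, counted from the reactant at its lowest located minimum, by 1.4 kcal/mol.

Does that figure depend on how the low modes are handled? The answer comes as a barrier in free energy (low modes after Grimme, 1 atm) above the reactant at its lowest located minimum at ωB97M-V/def2-TZVP//B3LYP-D3(BJ)/def2-SVP in the gas phase that comes to 14.2 kcal/mol. Going from electronic energy to free energy (low modes after Grimme, 1 atm) at B3LYP-D3(BJ)/def2-SVP in the gas phase moves the barrier, counted from the reactant at its lowest located minimum, by 1.0 kcal/mol, which counts as about the same.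

One choice remains open: does the standard state change anything? The step shows a barrier in free energy (harmonic, 1 M) above the reactant at its lowest located minimum at ωB97M-V/def2-TZVP//B3LYP-D3(BJ)/def2-SVP in the gas phase that comes to 14.6 kcal/mol. With the other treatment of the low modes, it shows a barrier in free energy (low modes after Grimme, 1 M) above the reactant at its lowest located minimum at ωB97M-V/def2-TZVP//B3LYP-D3(BJ)/def2-SVP in the gas phase that comes to 14.2 kcal/mol.

Where does the step lead? The path has a -22.0 kcal/mol reaction energy in electronic energy between the minima at the two ends of the path at B3LYP-D3(BJ)/def2-SVP in the gas phase. The step ends with a -24.3 kcal/mol reaction energy in electronic energy between the minima at the two ends of the path at ωB97M-V/def2-TZVP//B3LYP-D3(BJ)/def2-SVP in the gas phase.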